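`CC[C:3](CC)=[O+:6][O-:2].[NH3:9]`

Two ethyl groups sit on C3, the carbon drawn double-bonded to O6; O6 carries a formal plus charge, and O2, the terminal oxygen bonded to it, a formal minus charge. N9 is the nitrogen of ammonia, and H9 is one of its hydrogens. The step as drawn: `CC[C:3](CC)=[O+:6][O-:2].[NH3:9]>>CC[C:3](CC)([O:6][OH:2])[NH2:9]`. As drawn, from left to right, this step is an addition of an N-H bond across a carbonyl oxide. The left side holds two molecules, the carbonyl oxide `CC[C:3](CC)=[O+:6][O-:2]` and ammonia `[NH3:9]`. The right side holds one molecule, `CC[C:3]([NH2:9])(CC)[O:6][OH:2]`, with no formal charge on any atom. Two bonds are new there: C3-N9 forms between the carbon and the nitrogen, and O2-H9 forms at the terminal oxygen. One bond is gone: N9-H9 breaks. C3-O6 drops to a single bond. C3 has three neighbours on the left and four on the right, and on the product side it bears an amino group and a hydroperoxy group, with O6 and O2 as the chain from C3 to H9. A single level serves throughout, B3LYP-D3(BJ)/def2-SVP in the gas phase, for geometries and harmonic frequencies too; throughout this class two molecules become one; both reaction energies are differences between the separate, relaxed molecules of the two sides, product side less reactant side; ideal gases, 1 atm for each species, 298.15 K: so the free energies are defined; the entropy term is the step's change of entropy times minus the temperature, and entropy that is lost gives that term a plus sign. For this step the calculation gives a reaction energy of -41.9 kcal/mol in electronic energy and of -26.9 kcal/mol in free energy: its correction is +15.0 kcal/mol. The entropy term, taken alone, is +11.7 kcal/mol: joining two molecules into one turns translation and rotation into vibration; the remaining +3.3 kcal/mol of the correction comes from zero-point energy and thermal enthalpy. Whatever the class, over 30,148 computed steps in which two molecules become one, the largest with 28 non-hydrogen atoms, the median correction is +18.1 kcal/mol, four in five from +16.0 kcal/mol to +19.8 kcal/mol; without a class to go by, the rule by the count of molecules gives the estimate: the electronic reaction energy plus 18.1 kcal/mol, with a margin of 2.1 kcal/mol. That count is mostly of cycloadditions, though, and a whole class of any kind can lie outside its margin, often at about 15 kcal/mol. Taken by itself, this class has 41 counted steps with a median correction of +15.8 kcal/mol, and +13.9 kcal/mol to +17.2 kcal/mol holds four in five; this step lies inside that range. The reaction energy in free energy of a further step of this class is estimated as its electronic reaction energy plus 15.8 kcal/mol, the margin being 1.9 kcal/mol (how far that range reaches from its median: at least four in five of the counted steps stay within that margin); the two margins come from how far the corrections scatter; the error of the level itself is in neither. Worked on this step, the rule by the count of molecules gives -23.8 kcal/mol; the calculation has -26.9 kcal/mol; the two lie 3.1 kcal/mol apart, outside the count's margin of 2.1 kcal/mol. By the class's rule the estimate is -41.9 kcal/mol plus 15.8 kcal/mol, or -26.1 kcal/mol: a gap of 0.8 kcal/mol to the computed -26.9 kcal/mol, inside that rule's margin of 1.9 kcal/mol; here the class's rule comes nearer.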